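The reaction as drawn is `C/[C:8](=[N:1]\C1CC1)[N-:2][N+:3]#[C:5]c1c(F)c(F)c(F)c(F)c1F>>C[c:8]1[n:1](C2CC2)[c:5](-c2c(F)c(F)c(F)c(F)c2F)[n:3][n:2]1`. The reactant is an open chain of five atoms, running from N1 through C8, N2 and N3 to C5. A cyclopropyl group sits on N1 at one end, and a pentafluorophenyl group sits on C5 at the other. A methyl group sits on C8, next to N1. N2 bears the formal negative charge and N3 the formal positive one. In the product, each of the three groups stands on the same atom as before.

One bond forms, C5-N1, and it joins the two ends of the chain. Nothing is drawn as breaking. The product holds a five-membered ring of three nitrogens and two carbons. As drawn, from left to right, this step is a ring closure of an N-imidoyl nitrile imine to a 4H-1,2,4-triazole.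

In the reactant, C8-N1 is drawn double, C5-N3 triple and N2-C8 single, and in the product all three lie in the ring. By bond order is meant the Wiberg bond order in the IAO basis, by charge the IAO charge, at B3LYP-D3(BJ)/def2-SVP. How long is the new bond at the saddle point, and how far has its order moved? What has become of the three chain bonds by then? Does either end of the new bond change its charge on the way?

The optimised saddle point has C5-N1 at 2.49 Å at the transition state, to be set beside C5-N1 at 1.38 Å at the product end of the path. C5-N1 stands at 11% of its change in bond order at the transition state. Along the chain, the same structure has C5-N3 with a bond order of 2.11, C8-N1 with a bond order of 1.74 and N2-C8 with a bond order of 1.09. For the carbon end of the new bond, the calculation places 0.07 e on C5 at the reactant end of the path and 0.07 e on C5 at the transition state. For the nitrogen end, it places -0.34 e on N1 at the reactant end of the path and -0.31 e on N1 at the transition state. The transition state is early.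

How high, then, is the barrier? The setting, unless another is named: electronic energy, ωB97M-V/def2-TZVP//B3LYP-D3(BJ)/def2-SVP, the gas phase, with a barrier measured from the reactant at its lowest located minimum. In the calculation, the barrier in electronic energy above the reactant at its lowest located minimum in the gas phase, always with the saddle point and the minima on both sides as optimised at B3LYP-D3(BJ)/def2-SVP, comes to 4.7 kcal/mol at B3LYP-D3(BJ)/def2-SVP, 4.9 kcal/mol at B3LYP/6-31G(d), 4.5 kcal/mol at B3LYP-D3(BJ)/def2-TZVP, 5.7 kcal/mol at M06-2X/6-31G(d) and 3.3 kcal/mol at ωB97M-V/def2-TZVP. Does a polar continuum alter the height? The barrier, counted from the reactant at its lowest located minimum, moves by 0.0 kcal/mol on the way from the gas phase into the SMD (solvation model based on density) continuum model of acetonitrile, at B3LYP-D3(BJ)/def2-SVP, in electronic energy: the two values count as about the same. Where does the step end? The computed profile closes with a reaction energy of -66.1 kcal/mol in electronic energy between the reactant and the product, each at its lowest located minimum at ωB97M-V/def2-TZVP//B3LYP-D3(BJ)/def2-SVP in the gas phase.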